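Bonds to make, labels as in `c1cc(ccc1C(NC/C=C/[C@H](N)C(=O)O)=O)-[c:6]1[n:7][n:3][c:5](C)[n:9][n:1]1.C1[CH:11]=[CH:10]C1>>C(/CNC(c1ccc([C@@:6]23[C@H:10]4CC[C@H:11]4[C@@:5](C)([N:3]=[N:7]2)[N:9]=[N:1]3)cc1)=O)=C\[C@H](N)C(=O)O`: C6-C10 and C5-C11 form. The ring of the substrate runs C5, N9, N1, C6, N7, N3. In that ring C5-N9, C5-N3, N1-C6 and C6-N7 each drop to a single bond, while N9-N1 and N7-N3 each rise to a double bond. On the other partner, C10-C11 turns into a single bond. The drawing shows no bond lost outright.

This is a cycloaddition of an alkene to a tetrazine, as far as the bicycle that still holds nitrogen.

Now the groups on the reacting atoms. C5 carries a methyl group. C6 carries a phenyl ring, and the para position of that ring holds an amide whose side chain ends in an amino acid unit. C10 and C11 each carry one hydrogen and a ring methylene of the cyclobutene. The two ends of the substrate therefore carry different groups, while the two alkene carbons carry the same ones.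

Open questions for my notes. Do C5-C11 and C6-C10 look alike at the transition state? What do the ring bonds of the substrate look like there? Which partner gives up electrons? How high does the barrier lie, and where does the step end? A neural network potential named OrbMol v2 produced geometries and energies. The potential was built to copy ωB97M-V/def2-TZVPD. A small network trained on related steps at the potential's target DFT level corrected both geometries and energies.

Lengths at the transition state come next: C5-C11 at the transition state, 2.12 Å, is shorter than C6-C10, 2.18 Å. For scale, the computation gives C6-C10 of length 1.55 Å at the end of the path and C5-C11 at 1.54 Å at the end of the path.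

The charges and the Wiberg bond orders were taken from GFN2-xTB. The new bonds show a C6-C10 bond order of 0.27 at the saddle point and a C5-C11 bond order of 0.31. The alkene bond of the cyclobutene shows a C10-C11 bond order of 1.52.

Around C6, the ring of the substrate has an N1-C6 bond order of 1.23 and a C6-N7 bond order of 1.24. Around C5, the computed structure has a C5-N9 bond order of 1.23 and a C5-N3 bond order of 1.23. The nitrogen-nitrogen bonds carry an N9-N1 bond order of 1.54 and an N7-N3 bond order of 1.54.

Which way do the electrons go between the partners? The cyclobutene has given up electron density at the transition state, and the substrate has taken up electron density at the transition state.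

Now the energies.

The measure is gas-phase electronic energy, from the partners' complex.

How high is the climb? The calculation returns a barrier that comes to 15.1 kcal/mol. And where does the step end? The step comes out with a -23.1 kcal/mol reaction energy, between the path's two minima. A single arrangement and conformer of the partners was followed, and a lower one may exist.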